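`CC(C)(c1cccc(Cl)c1)[C:3]#[CH:6].C[S:9][OH:8]`

In both reactions the same small partner, `C[S:9][OH:8]`, meets the same reacting end: a carbon-carbon triple bond between C3 and C6, with a hydrogen on C6 and, on C3, a carbon that bears two methyl groups. The drawn change is shared too, here for the 3-chlorophenyl member: `CC(C)(c1cccc(Cl)c1)[C:3]#[CH:6].C[S:9][OH:8]>>CC(C)(c1cccc(Cl)c1)/[CH:3]=[CH:6]/[S@:9](C)=[O:8]`. C3-H8 forms, C6-S9 forms and O8-H8 breaks in the same step, and the oxygen stays on the sulfur.

What differs is the remaining group on the carbon attached to C3. In one reaction it is 3-chlorophenyl, `[CH:6]#[C:3]C(C)(C)c1cccc(Cl)c1`; in the other it is methoxycarbonyloxy, `[CH:6]#[C:3]C(C)(C)OC(=O)OC`, joined through an oxygen. That carbon gains and loses no bond. It is the neighbour of C3, a reacting atom, and the varied group is attached to it, outside the reacting atoms.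

How high is the barrier in each reaction, and does the exchange move it at all? What follows is electronic energy at ωB97M-V/def2-TZVP on geometries from B3LYP-D3(BJ)/def2-SVP in the gas phase, with each barrier counted from the separated molecules, wherever nothing else is named. On that footing, from the 3-chlorophenyl member to the methoxycarbonyloxy member the barrier in electronic energy above the separated molecules at ωB97M-V/def2-TZVP//B3LYP-D3(BJ)/def2-SVP in the gas phase goes down by 4.5 kcal/mol, from 14.7 kcal/mol to 10.2 kcal/mol.

What do the two transition states look like? The bond orders are of Wiberg's kind, in the IAO basis, at B3LYP-D3(BJ)/def2-SVP. In the calculation, the transition state is early in both members.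

The neighbour of the substituted carbon is C3, and H8 arrives there. How does the bond that H8 makes to C3 stand against the one it leaves at O8? O8-H8 and C3-H8 are about equally far along at the transition state of the 3-chlorophenyl member, and at the transition state of the methoxycarbonyloxy member, O8-H8 and C3-H8 are about equally far along.

How does C6-S9, at the other end of the triple bond, stand against C3-H8? At the transition state of the methoxycarbonyloxy member, C6-S9 is further along than C3-H8.

Do the shares of change in the three bonds part the two members? The two members are about the same in the mean share of their change in bond order that the three forming and breaking bonds have made, the share of its change in bond order that C3-H8 has made, the share of its change in bond order that C6-S9 has made, the share of its change in bond order that O8-H8 has made and the synchronicity, all at the transition state.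

Where does each step end? Each product has the former H8 on C3 and the sulfur on C6. The reaction energy in electronic energy between the separate, relaxed molecules of the two sides at ωB97M-V/def2-TZVP//B3LYP-D3(BJ)/def2-SVP in the gas phase for the methoxycarbonyloxy member, -34.3 kcal/mol, is lower than that for the 3-chlorophenyl member, -31.3 kcal/mol.

How far does the effect on the barrier hang on the method? For comparison, the barrier in electronic energy above the separated molecules at B3LYP-D3(BJ)/def2-SVP in the gas phase for the methoxycarbonyloxy member, 3.8 kcal/mol, is lower than that for the 3-chlorophenyl member, 8.5 kcal/mol.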